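Which bonds change in the step `[CH:6]#[N+:9][CH2-:2].CO/[CH:4]=[CH:7]/C#N>>CO[C@H:4]1[CH2:2][N:9]=[CH:6][C@@H:7]1C#N`, and where does its computed barrier stand in its class? The step drawn here, read from left to right, is a 1,3-dipolar cycloaddition of a nitrile ylide to an alkene.

C4 of the alkene carries a methoxy group and one hydrogen; C7, its neighbour across the double bond, carries a cyano group and one hydrogen, trans to the methoxy group. In the nitrile ylide, C6 is a carbon with one hydrogen, joined by a triple bond to N9, which bears the positive formal charge; C2 is the methylene end on N9, and it bears the negative formal charge. Two new bonds form, C6-C7 and C2-C4. C7-C4 drops to a single bond, and C6-N9 drops to a double bond. The product is a five-membered ring of C2, N9, C6, C7 and C4, with one carbon-nitrogen double bond and no formal charge; C4 and C7 are stereocentres.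

The structures are the gas-phase ones throughout, and a solvent model is laid on them in single-point calculations; all barriers rest on electronic energies from B3LYP-D3(BJ)/def2-SVP; each barrier stands above the separated molecules. This step's barrier stands at 7.4 kcal/mol in the gas phase and at 8.9 kcal/mol in a conductor-like polarizable continuum model of acetonitrile; the shift with the change of medium is +1.5 kcal/mol. In the class as counted, 166 steps, the shift of the barrier has +1.8 kcal/mol as its median and +0.8 kcal/mol to +2.7 kcal/mol as the span of eight in ten; this step, itself counted, lies within that span. For a further step that belongs to this class, its barrier in the gas phase plus 1.8 kcal/mol stands for the one in the conductor-like model of acetonitrile; the margin on that is 1.0 kcal/mol, the farthest that the span runs from its median; what the margin covers is the shift's spread among the counted steps, not a model's error; with 1.0 kcal/mol of margin on 1.8 kcal/mol, eight cases of ten share the sign of the shift, while its size runs from +0.8 kcal/mol to +2.7 kcal/mol. Worked through for this step, 7.4 kcal/mol plus 1.8 kcal/mol equals 9.2 kcal/mol; the barrier computed in the conductor-like model of acetonitrile is 8.9 kcal/mol, and that leaves 0.3 kcal/mol, inside the margin; without the 1.8 kcal/mol of the rule the gap is 1.5 kcal/mol.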